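`O=[S@@:4]1[CH2:7][CH:1]=[CH:6][C@@H:3](C2CC2)[O:2]1>>O=[S:4]=[O:2].C1CC1/[CH:3]=[CH:6]/[CH:1]=[CH2:7]`

`O=[N+]([O-])c1cccc([C@H:3]2[CH:6]=[CH:1][CH2:7][S@:4](=O)[O:2]2)c1>>O=[N+]([O-])c1cccc(/[CH:3]=[CH:6]/[CH:1]=[CH2:7])c1.O=[S:4]=[O:2]`

One class holds both reactions shown: taken from left to right as drawn, either one is a retro-hetero-Diels-Alder loss of sulfur dioxide from a sultine to a diene.

Both left-hand sides hold the same six-membered ring, running S4, O2, C3, C6, C1, C7 and back to S4, with a second oxygen doubly bonded to S4 outside the ring and a double bond between C1 and C6. Both right-hand sides hold two molecules: sulfur dioxide, made up of S4, O2 and that second oxygen, and an open-chain diene running C3, C6, C1, C7. Two bonds of the ring break in each reaction: C7-S4 and C3-O2. C7-C1 rises to a double bond, C6-C3 rises to a double bond, O2-S4 rises to a double bond, and C1-C6 drops to a single bond. The one changed group is the substituent on C3: a cyclopropyl ring in the cyclopropyl member, a 3-nitrophenyl ring in the 3-nitrophenyl member. On the left-hand side it stands on C3, one end of the C3-O2 bond that breaks. On the right-hand side it stands on the same atom, now a terminus of the diene and one end of the C6-C3 double bond. In both members one carbon of the group is bonded directly to C3. In the 3-nitrophenyl member the nitro group stands meta to that carbon on the benzene ring, bonded to none of the atoms whose bonds change.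

Structures are not part of the comparison: reactants and products are those optimised at B3LYP-D3(BJ)/def2-SVP for both levels; for both members the reaction energy is taken between the separate, relaxed molecules of the two sides, right-hand side less left-hand side; two reaction energies within 1.0 kcal/mol of each other are too close to call; otherwise the more negative one is named as the lower; the four reaction energies are electronic energies, computed for the gas phase.

For the reaction energy at B3LYP-D3(BJ)/def2-SVP the calculation returns 13.4 kcal/mol for the cyclopropyl member and 9.3 kcal/mol for the 3-nitrophenyl member: a difference of 4.1 kcal/mol, and the 3-nitrophenyl member lies lower.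

At ωB97M-V/def2-TZVP the reaction energy of the cyclopropyl member is 9.3 kcal/mol and that of the 3-nitrophenyl member 6.1 kcal/mol; the difference comes to 3.2 kcal/mol, and the lower value belongs to the 3-nitrophenyl member.

The difference, the 3-nitrophenyl member's reaction energy less the cyclopropyl member's, is itself a reaction energy: that of a formal exchange, the 3-nitrophenyl member's reaction run forwards and the cyclopropyl member's run backwards.

The step from B3LYP-D3(BJ)/def2-SVP to ωB97M-V/def2-TZVP changes the reaction energy of the cyclopropyl member by -4.1 kcal/mol and that of the 3-nitrophenyl member by -3.2 kcal/mol; the difference between the two changes by 0.9 kcal/mol, from -4.1 kcal/mol to -3.2 kcal/mol.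

For this class the count runs over 240 pairs, which draw on 221 reactions: a reaction energy shifts by 5.6 kcal/mol in the median, a difference by 0.4 kcal/mol (sizes only); eight in ten differences change by 1.4 kcal/mol at most; a lower member can be named at B3LYP-D3(BJ)/def2-SVP in 132 pairs: at ωB97M-V/def2-TZVP the same member is lower in 105, the other in none, and the call is too close in 27; that count includes this pair.

Looking ahead to the next pair of this class, the difference at ωB97M-V/def2-TZVP can be put equal to the one at B3LYP-D3(BJ)/def2-SVP, a rule that is off by 1.4 kcal/mol or less eight times out of ten; in 105 of the 132 ranked pairs the lower member stays the same; the 0.4 kcal/mol of a difference compares with 5.6 kcal/mol for a reaction energy on its own: at least double; the 1.4 kcal/mol reflects how the differences scatter, not how accurate either level is.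

Held against that rule, this pair's difference changes by 0.9 kcal/mol, within the rule's 1.4 kcal/mol; the 3-nitrophenyl member stays the lower member, at B3LYP-D3(BJ)/def2-SVP and at ωB97M-V/def2-TZVP.

How often such an estimate holds was counted on some computed cases of the class; for further cases it may hold less often.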